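Which bonds change in this step, and what does the calculation give for its barrier?

Let us start from the drawing: `C[S@@:1](=O)[O:7][CH2:5][C:3](c1ccco1)=[CH2:2]>>C[S@:1](=O)([CH2:2][C:3](c1ccco1)=[CH2:5])=[O:7]`. The step drawn here, read from left to right, is a [2,3] rearrangement of an allyl sulfinate to an allyl sulfone.

Start with the groups on the reacting atoms. S1 bears a methyl group and a doubly bonded oxygen, and a single bond joins it to O7. O7 is joined to the methylene carbon C5, and C5 to C3. C3 is the inner carbon of the alkene and bears a furan ring, attached through the ring carbon next to the ring oxygen. C2 is the terminal methylene carbon of that alkene. In the step, the new bond C2-S1 forms and C5-O7 breaks. C2-C3 drops to a single bond, C3-C5 rises to a double bond, and O7-S1 rises to a double bond. At the saddle point, S1, O7, C5, C3 and C2 form a ring of five atoms. In the product, S1 bears the methyl group, two doubly bonded oxygens and C2, and the alkene of C3 ends in C5 as its methylene carbon.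

The structures are the gas-phase ones throughout, and a solvent model is laid on them in single-point calculations; the level is B3LYP-D3(BJ)/def2-SVP throughout, and the kind of energy is electronic; a barrier is counted from the reactant at its lowest located minimum. In the gas phase this step's barrier is 39.4 kcal/mol; in a conductor-like polarizable continuum model of toluene it is 36.7 kcal/mol, a shift of -2.7 kcal/mol with the change of medium. With 96 steps of this class counted, the median of the shifts is -1.7 kcal/mol, and -2.4 kcal/mol to -1.4 kcal/mol is the span of eight in ten; this step belongs to those counted and lies below that span. With a further step of the class in view, the barrier in the conductor-like model of toluene is estimated as the one in the gas phase less 1.7 kcal/mol, plus or minus 0.7 kcal/mol (so far does the span reach from its median); no error of a continuum model is in that margin, only the spread of the shift. For the step at hand, 39.4 kcal/mol less 1.7 kcal/mol gives 37.7 kcal/mol, beside 36.7 kcal/mol computed in the conductor-like model of toluene, so that 1.0 kcal/mol lies between the two, outside the margin; had nothing been taken off, 2.7 kcal/mol would lie between the two.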